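Bonds to make and break, going by `Cl[C:7]#[CH:5].C[B:1](C)[Cl:2]>>C[B:1](C)/[C:7](Cl)=[CH:5]\[Cl:2]`: C7-B1 and C5-Cl2 form, B1-Cl2 breaks. As drawn, from left to right, this step is a haloboration of an alkyne, boron and the halogen adding to one side over four centres. The alkyne partner is chloroethyne, `[CH:5]#[C:7]Cl`: a terminal alkyne, with C5 carrying the hydrogen and C7 carrying a chlorine atom of its own. The other partner is chlorodimethylborane, `C[B:1](C)[Cl:2]`: B1 is three-coordinate, with two methyl groups and Cl2 on it. In the product, `C[B:1](C)/[C:7](Cl)=[CH:5]\[Cl:2]`, the new C7-B1 bond puts the dimethylboryl group on the carbon that bears chlorine, the new C5-Cl2 bond puts another chlorine on the carbon that bears hydrogen, C7-C5 is drawn double where the alkyne has it triple, and B1 and Cl2 stand cis across it. Both barriers are electronic energies in the gas phase, counted from the separated molecules, on geometries from B3LYP-D3(BJ)/def2-SVP. Between M06-2X/def2-TZVP and ωB97M-V/def2-TZVP this step's barrier moves by -1.9 kcal/mol: from 23.5 kcal/mol to 21.6 kcal/mol. Of its class 53 steps are computed alike: for them that move has a median of -2.4 kcal/mol, and eight of ten lie between -3.1 kcal/mol and -1.9 kcal/mol: this step lies at the upper edge of that span. For a next step computed alike expect the barrier at ωB97M-V/def2-TZVP within 0.7 kcal/mol of its barrier at M06-2X/def2-TZVP plus the class's median: in the class itself that held for eight of ten or more of the steps. This step's own barriers, 23.5 kcal/mol at M06-2X/def2-TZVP and 21.6 kcal/mol at ωB97M-V/def2-TZVP, differ by 1.9 kcal/mol; adding the median gives 21.1 kcal/mol and leaves 0.5 kcal/mol: within the allowance. None of the 53 steps counted is this step.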